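`COc1ccc([C:9]#[N+:4][CH2-:8])cc1.FC[C:3]#[CH:2]>>COc1ccc([C:9]2=[N:4][CH2:8][C:3](CF)=[CH:2]2)cc1`

`COc1ccc([C:9]#[N+:4][CH2-:8])cc1.FC(F)(F)C[C:3]#[CH:2]>>COc1ccc([C:9]2=[N:4][CH2:8][C:3](CC(F)(F)F)=[CH:2]2)cc1`

Each of the two reactions drawn here, read from left to right, is a 1,3-dipolar cycloaddition of a nitrile ylide to an alkyne.

One group separates the two drawings: the fluoro member has a fluorine on the methylene carbon of its alkyne, and the trifluoromethyl member has a trifluoromethyl group in that same place. Everything else is shared. Both members start from the same nitrile ylide. Its carbon C9 carries a benzene ring with a methoxy group para to it, and C9 is triply bonded to N4. N4 bears the formal positive charge and is joined to C8, a methylene end with the formal negative charge. The partner in each member is a terminal alkyne: C2 carries the hydrogen, and C3 carries the methylene carbon with the changed group.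

In both members, two new bonds form, C9-C2 and C8-C3, and no bond breaks as drawn. C2-C3, a triple bond in the alkyne, is a double bond in the product, and the carbon-nitrogen triple bond of the ylide is a double bond there too. The changed group stands on no reacting atom. Its methylene carbon is bonded to C3, an atom that gains a bond, so the fluorine or the trifluoromethyl group sits one carbon further off. Each product has a five-membered ring holding one nitrogen, with the methoxyphenyl ring on one ring carbon and the side chain on another.

No structure is optimised anew for either level: the geometries are those of B3LYP-D3(BJ)/def2-SVP; the two barriers have the same kind of zero: the separated molecules; the kind of energy and the medium stay the same throughout: electronic energy, in the gas phase; gaps of 1.0 kcal/mol or less are left uncalled.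

The fluoro member comes to a barrier of 2.4 kcal/mol at B3LYP-D3(BJ)/def2-SVP, the trifluoromethyl member to one of 4.5 kcal/mol; the gap is 2.1 kcal/mol, and the lower barrier is the fluoro member's.

The barriers at B3LYP-D3(BJ)/def2-TZVP are 3.8 kcal/mol for the fluoro member and 6.0 kcal/mol for the trifluoromethyl member; the gap is 2.2 kcal/mol, and the lower barrier is the fluoro member's.

From B3LYP-D3(BJ)/def2-SVP to B3LYP-D3(BJ)/def2-TZVP the fluoro member's barrier moves by +1.4 kcal/mol and the trifluoromethyl member's by +1.5 kcal/mol; the gap between the two, counted as the trifluoromethyl member's barrier less the fluoro member's, changes from +2.1 kcal/mol to +2.2 kcal/mol, by 0.1 kcal/mol.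

With 164 pairs of 191 reactions of this class counted, a single barrier moves by a median of 1.6 kcal/mol, the gap of a pair by a median of 0.2 kcal/mol, signs left aside; eight of ten gaps stay within 0.6 kcal/mol; among the 113 pairs with a called gap at B3LYP-D3(BJ)/def2-SVP the order is the same at B3LYP-D3(BJ)/def2-TZVP for 101, the other way round for none and too close to call for 12; this pair is one of those counted.

Turning to a further pair of the class, the gap at B3LYP-D3(BJ)/def2-TZVP is estimated as the gap at B3LYP-D3(BJ)/def2-SVP, plus or minus 0.6 kcal/mol in eight cases of ten; the barriers themselves move at least twice as far: 1.6 kcal/mol in the median against 0.2 kcal/mol; what is counted is what the change of level does to a pair's gap, not the error of either level.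

For this pair the gap's move is 0.1 kcal/mol: within the 0.6 kcal/mol that covers eight cases of ten; the order of the two holds, with the fluoro member the lower at B3LYP-D3(BJ)/def2-SVP as at B3LYP-D3(BJ)/def2-TZVP.

How often such an estimate holds was counted on some computed cases of the class; for further cases it may hold less often.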